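`C=C/[CH:1]=[N+:7](/C)[O-:8].CCO[C:9]#[CH:5]>>C=C[C@@H:1]1[N:7](C)[O:8][C:9](OCC)=[CH:5]1`

`C=C/[CH:1]=[N+:7](/C)[O-:8].CO[C:9]#[CH:5]>>C=C[C@H:1]1[N:7](C)[O:8][C:9](OC)=[CH:5]1`

The pair shown is made of two reactions of a single class: each time, from left to right as drawn, a 1,3-dipolar cycloaddition of a nitrone to an alkyne.

One change between the two: the ethoxy member has an ethoxy group on C9, and the methoxy member has a methoxy group on C9. Left-hand side of each: two molecules. The nitrone is identical in both members, with a vinyl group on C1, a double bond C1-N7, a methyl group on N7, a formal plus charge on N7 and a formal minus charge on O8. Its partner is the alkyne, with C5 as the terminal carbon bearing hydrogen and C9 as the carbon bearing the ethoxy or methoxy group. Right-hand side of each: one molecule, with a five-membered ring of C1, N7, O8, C9 and C5. New on that side are two bonds, C1-C5 and O8-C9. C1-N7 drops to a single bond. C5-C9, triple on the left, is double on the right. The formal charges on N7 and O8 are gone. Note for later: on both sides the changed group is attached through its oxygen directly to C9, so it sits on an atom whose bonds change.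

The same structures, those optimised in the gas phase, are used in both media; for both members the reaction energy is taken between the separate, relaxed molecules of the two sides, right-hand side less left-hand side; which member has the lower, that is the more negative, reaction energy is said only for differences above 1.0 kcal/mol; only the medium changes; the reaction energies stay electronic and at B3LYP-D3(BJ)/def2-SVP.

For the reaction energy in the gas phase the calculation returns -52.3 kcal/mol for the ethoxy member and -51.5 kcal/mol for the methoxy member; neither is named as the lower, since 0.8 kcal/mol is too close to call.

The ethoxy member has a reaction energy of -46.9 kcal/mol in a conductor-like polarizable continuum model of acetonitrile, the methoxy member one of -45.2 kcal/mol, so that the ethoxy member lies 1.7 kcal/mol lower.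

The difference, the methoxy member's reaction energy less the ethoxy member's, is what a formal exchange would cost or give: the methoxy member's reaction forwards together with the ethoxy member's backwards.

The ethoxy member's reaction energy shifts by +5.4 kcal/mol between the gas phase and the conductor-like model of acetonitrile; the methoxy member's shifts by +6.3 kcal/mol; with its sign, the difference is +0.8 kcal/mol before and +1.7 kcal/mol after the change, 0.9 kcal/mol apart.

For this class the count runs over 482 pairs, which draw on 461 reactions: one reaction energy shifts by 5.3 kcal/mol and a pair's difference by 0.4 kcal/mol (median sizes); in eight pairs out of ten the difference changes by 0.9 kcal/mol at most; a lower member is named in the gas phase in 315 pairs; in the conductor-like model of acetonitrile that member stays lower in 285, gives way in none, and the call is too close in 30; this pair is one of the pairs counted for the class.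

For one more pair from the class, no correction is applied: the difference in the gas phase is taken over in the conductor-like model of acetonitrile, and eight times out of ten that misses by 0.9 kcal/mol or less; in 285 of the 315 ranked pairs the lower member stays the same; for a single reaction energy the median shift is 5.3 kcal/mol: at least twice a difference's 0.4 kcal/mol; the counts compare one setting with the other and give no verdict on the continuum model.

The rule, applied to this pair, misses by 0.9 kcal/mol, within the 0.9 kcal/mol allowed; and a ranking is possible in the conductor-like model of acetonitrile (the ethoxy member lower) but not in the gas phase.

How often such an estimate holds was counted on some computed cases of the class; for further cases it may hold less often.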